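Start with the groups on the reacting atoms in `Cl/[CH:6]=[CH:7]/[CH:9]=[CH2:1].C[C:4](C=O)=[CH2:5]>>C[C@@:4]1(C=O)[C@H:6](Cl)[CH:7]=[CH:9][CH2:1][CH2:5]1`. C6 carries a chlorine, and C1 at the far end of the chain is a plain methylene end. On the other molecule, C4 bears a methyl group and a formyl group, while C5 is a methylene end.

What has to change? Two bonds form, C1-C5 and C6-C4, and a ring of six atoms closes. C9-C7 rises to a double bond, and C1-C9, C7-C6 and C5-C4 each drop to a single bond. The step drawn here, read from left to right, is a Diels-Alder reaction. The saddle point we follow is the endo one, with the formyl group as the reference group.

What would you forecast from these drawings alone? The forecaster reasoned that joining two substituted carbons should raise the barrier. The methyl group on C4 was thought to make this partner sluggish. The forecaster reasoned that the new carbon-carbon bonds should make the step strongly exothermic. It reasoned that the quaternary carbon beside C6 should eat into that release. It also reasoned that losing the conjugation of the formyl group with the alkene should cost a further share.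

So how high is the barrier? One convention comes before any number: unless something else is named, barriers are counted from the separated molecules and given in electronic energy, in the gas phase, at ωB97M-V/def2-TZVP//B3LYP-D3(BJ)/def2-SVP. The calculation gives an 18.6 kcal/mol barrier at ωB97M-V/def2-TZVP//B3LYP-D3(BJ)/def2-SVP in the gas phase, in electronic energy, above the separated molecules. As to the height of this climb, the blind forecast of 23.0 kcal/mol for the barrier in electronic energy above the separated molecules at ωB97M-V/def2-TZVP//B3LYP-D3(BJ)/def2-SVP in the gas phase turned out 4.4 kcal/mol too high.

But which number do you mean when you say "the barrier"? Bring in the zero-point energy and you reach a 20.5 kcal/mol barrier at ωB97M-V/def2-TZVP//B3LYP-D3(BJ)/def2-SVP in the gas phase, in electronic energy with zero-point energy, above the separated molecules. Next along the line stands a 19.6 kcal/mol barrier at ωB97M-V/def2-TZVP//B3LYP-D3(BJ)/def2-SVP in the gas phase, in enthalpy, above the separated molecules. Now for free energy: the same saddle point comes out as a 34.0 kcal/mol barrier at ωB97M-V/def2-TZVP//B3LYP-D3(BJ)/def2-SVP in the gas phase, in free energy (harmonic, 1 atm), above the separated molecules. Treat the low modes differently and you read a 34.3 kcal/mol barrier at ωB97M-V/def2-TZVP//B3LYP-D3(BJ)/def2-SVP in the gas phase, in free energy (low modes after Grimme, 1 atm), above the separated molecules.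

What about the standard state? The standard state of a dissolved species is a fixed reference concentration, the molar one, in place of the reference pressure of a gas. With that change you arrive at a 32.1 kcal/mol barrier at ωB97M-V/def2-TZVP//B3LYP-D3(BJ)/def2-SVP in the gas phase, in free energy (harmonic, 1 M), above the separated molecules. The low-mode treatment on the same footing gives a 32.4 kcal/mol barrier at ωB97M-V/def2-TZVP//B3LYP-D3(BJ)/def2-SVP in the gas phase, in free energy (low modes after Grimme, 1 M), above the separated molecules.

And where does the step lead? It ends at a reaction energy of -43.6 kcal/mol at ωB97M-V/def2-TZVP//B3LYP-D3(BJ)/def2-SVP in the gas phase, in electronic energy, between the minima at the two ends of the path. The calculation also has a reaction energy of -43.2 kcal/mol at ωB97M-V/def2-TZVP//B3LYP-D3(BJ)/def2-SVP in the gas phase, in electronic energy, between the separate, relaxed molecules of the two sides. A third figure is a reaction energy of -40.2 kcal/mol at B3LYP-D3(BJ)/def2-SVP in the gas phase, in electronic energy, between the minima at the two ends of the path. The blind forecast of -34.0 kcal/mol for the reaction energy in electronic energy between the separate, relaxed molecules of the two sides at ωB97M-V/def2-TZVP//B3LYP-D3(BJ)/def2-SVP in the gas phase turned out 9.2 kcal/mol too high.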